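What the forecaster could see in this case was limited to the structures, the bonds that change, the level, the medium and the question asked; no number from the calculation was open to it. The step it faced is `COCc1cccc([C:2]#[N+:4][S-:9])c1.Cl[C:6]#[CH:7]>>COCc1cccc(-[c:2]2[n:4][s:9][c:6](Cl)[cH:7]2)c1`. As drawn, from left to right, this step is a 1,3-dipolar cycloaddition of a nitrile sulfide to an alkyne. Partner A is `COCc1cccc([C:2]#[N+:4][S-:9])c1`, which bears C2, N4 and S9, and partner B is `[CH:7]#[C:6]Cl`, which bears C6 and C7. In partner A the chain of C2, N4 and S9 is bonded through C2 to an aryl ring, and that ring carries a methoxymethyl group at the meta position. Partner B is a two-carbon alkyne with the chlorine on C6 and the hydrogen on C7. Two bonds form in the drawing, C2-C7 and S9-C6. The product holds a five-membered ring containing nitrogen and sulfur. In that product the aryl ring stands on C2 and the chlorine on C6. Neither the methoxymethyl group nor the aryl ring holds a bond that forms.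

What can be forecast from this much? The forecaster reasoned that a nitrile sulfide was a reactive dipole and that partner B was a small dipolarophile of moderate activation. It inferred a barrier from those two traits. The forecaster reasoned that sulfur formed long bonds and reached out from a diffuse lone pair. It expected S9-C6 to stand noticeably longer than C2-C7 at the transition state. The forecaster reasoned that the step was strongly exothermic on the way to the new ring. It expected an early transition state with both forming bonds still long.

The calculation can now speak, beginning with the shape of the path. The path runs in one stage. How long are the two new contacts at the saddle point? The saddle point has C2-C7 measuring 2.32 Å at the transition state, and the forecast of 2.20 Å for C2-C7 was 0.12 Å too short, which counts as a hit. On the sulfur side the optimised structure has S9-C6 measuring 2.76 Å; the forecast of 2.60 Å for S9-C6 was 0.16 Å too short. For comparison, the ring of the product carries C2-C7 measuring 1.44 Å at the product end of the path and S9-C6 measuring 1.74 Å.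

Distances give one view of the saddle point, and electron counts give another. Bond orders are Wiberg bond orders in the IAO basis and charges are IAO charges, at B3LYP-D3(BJ)/def2-SVP. The forming bonds appear here with a bond order of 0.22 for C2-C7 at the transition state and a bond order of 0.21 for S9-C6. Inside the partners the same structure shows a bond order of 2.17 for C2-N4 and a bond order of 2.58 for C7-C6. C2-C7 has covered 18% of the way to its product bond order, and S9-C6 has covered 18% of the way to its product bond order. On average the two forming bonds stand at 18% of their change in bond order, with a synchronicity of 1.00 at the transition state. The blind forecast that the transition state would be early holds: this is an early transition state.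

What happens to the charge? Between the partners, partner A has given up 0.08 e of charge at the transition state, and partner B has taken up 0.08 e of charge at the transition state. Atom by atom, S9 carries a charge of -0.09 e on S9 at the reactant end of the path and then a charge of 0.04 e on S9 at the transition state. At C2 the pair of values is a charge of 0.10 e on C2 at the reactant end of the path and a charge of 0.12 e on C2 at the transition state.

The energetics remain. Barriers are counted from the separated molecules; unless something else is named they are given in electronic energy, in the gas phase, at ωB97X-D/def2-TZVP//B3LYP-D3(BJ)/def2-SVP. The frontier orbitals offer a starting point. Partner A has the HOMO of partner A at -5.7 eV at B3LYP-D3(BJ)/def2-SVP and the LUMO of partner A at -2.0 eV at B3LYP-D3(BJ)/def2-SVP. Partner B has the HOMO of partner B at -7.5 eV at B3LYP-D3(BJ)/def2-SVP and the LUMO of partner B at 0.9 eV at B3LYP-D3(BJ)/def2-SVP. Which pairing of these orbitals lies closer? The gap from the HOMO of partner A to the LUMO of partner B at B3LYP-D3(BJ)/def2-SVP, 6.7 eV, is larger than the gap from the HOMO of partner B to the LUMO of partner A at B3LYP-D3(BJ)/def2-SVP, 5.6 eV.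

What does it cost to bring the partners into shape for the saddle point? The electronic distortion energy of partner A at B3LYP-D3(BJ)/def2-SVP in the gas phase, 11.9 kcal/mol, is larger than that of partner B, 9.1 kcal/mol. Set against this cost, the calculation has an electronic interaction energy of -12.4 kcal/mol between the two distorted partners at the transition state at B3LYP-D3(BJ)/def2-SVP in the gas phase. The whole step comes with a reaction energy of -88.2 kcal/mol in electronic energy between the separate, relaxed molecules of the two sides at ωB97X-D/def2-TZVP//B3LYP-D3(BJ)/def2-SVP in the gas phase.

Two continuum treatments address the question of the medium. Going from the gas phase to the SMD (solvation model based on density) continuum model of toluene at B3LYP-D3(BJ)/def2-SVP, in electronic energy, raises the barrier, counted from the separated molecules, by 1.4 kcal/mol. Going from the gas phase to the SMD (solvation model based on density) continuum model of acetonitrile at B3LYP-D3(BJ)/def2-SVP, in electronic energy, raises the barrier, counted from the separated molecules, by 1.6 kcal/mol.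

How high, then, is the barrier itself? The barrier in electronic energy above the separated molecules in the gas phase, always with the saddle point and the minima on both sides as optimised at B3LYP-D3(BJ)/def2-SVP, comes to 8.5 kcal/mol at B3LYP-D3(BJ)/def2-SVP, 15.2 kcal/mol at B3LYP/6-31G(d), 10.5 kcal/mol at B3LYP-D3(BJ)/def2-TZVP, 8.2 kcal/mol at PBE0-D3(BJ)/def2-SVP and 14.6 kcal/mol at ωB97X-D/def2-TZVP. The blind forecast of 14.0 kcal/mol for the barrier in electronic energy above the separated molecules at ωB97X-D/def2-TZVP//B3LYP-D3(BJ)/def2-SVP in the gas phase was 0.6 kcal/mol too low, which counts as a hit.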